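`C[C:7]1=[C:1](c2ncco2)[O:4][C:3](=[O:10])[C:2]1=[O:6]`

Start with the five-membered ring and what sits on it. C1 carries an oxazole ring and is joined to the ring oxygen O4. C7, its neighbour, carries a methyl group and shares the ring double bond with C1. C2 is a ketone carbon bearing O6, and C3, bonded to both C2 and O4, is a carbonyl carbon bearing O10. The ring thus holds two carbonyl groups side by side.

The step as drawn is `C[C:7]1=[C:1](c2ncco2)[O:4][C:3](=[O:10])[C:2]1=[O:6]>>C[C:7]([C:1](c1ncco1)=[O:4])=[C:2]=[O:6].[C-:3]#[O+:10]`.

As drawn, from left to right, this step is a loss of carbon monoxide from a furan-2,3-dione to an alpha-oxoketene.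

Reading the two sides, O4-C3 and C3-C2 break. C3 leaves with O10 as carbon monoxide. O4-C1 rises to a double bond, C2-C7 rises to a double bond, C3-O10 rises to a triple bond, and C7-C1 drops to a single bond. The open chain keeps the oxazole ring on C1, now a ketone carbon, and the methyl group on C7, and C2 ends as the ketene carbon bearing O6.

The forecaster reasoned that both ring bonds to C3 would break in one concerted motion. It thought that the strong triple bond of carbon monoxide would repay much of the cost. The adjacent carbonyls should be electronically unfavourable, and the oxazole ring should help by conjugating with the new carbonyl. Two sigma bonds breaking in one transition state should still be costly, and so should making a ketene. The forecaster concluded that the barrier should be that of a concerted fragmentation, and that the products should lie above the reactant in electronic energy.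

Now a figure for the climb. Unless something else is named, an energy here is an electronic energy at ωB97M-V/def2-TZVP on geometries from B3LYP-D3(BJ)/def2-SVP in the gas phase, and a barrier is counted from the reactant at its lowest located minimum. The calculation finds a 31.8 kcal/mol barrier in electronic energy above the reactant at its lowest located minimum at ωB97M-V/def2-TZVP//B3LYP-D3(BJ)/def2-SVP in the gas phase. On the height of this saddle point, the blind forecast of 36.0 kcal/mol for the barrier in electronic energy above the reactant at its lowest located minimum at ωB97M-V/def2-TZVP//B3LYP-D3(BJ)/def2-SVP in the gas phase lies 4.2 kcal/mol over the calculated value.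

The same geometries can be scored again with other methods. The barrier in electronic energy above the reactant at its lowest located minimum in the gas phase, always with the saddle point and the minima on both sides as optimised at B3LYP-D3(BJ)/def2-SVP, comes to 33.1 kcal/mol at B3LYP-D3(BJ)/def2-SVP, 29.5 kcal/mol at B3LYP-D3(BJ)/def2-TZVP, 32.7 kcal/mol at M06-2X/def2-TZVP, 33.3 kcal/mol at ωB97X-D/6-311+G(d,p) and 31.8 kcal/mol at ωB97M-V/def2-TZVP. Set against the level of the geometries, in electronic energy in the gas phase, the change from B3LYP-D3(BJ)/def2-SVP to B3LYP-D3(BJ)/def2-TZVP//B3LYP-D3(BJ)/def2-SVP lowers the barrier, counted from the reactant at its lowest located minimum, by 3.6 kcal/mol. In electronic energy in the gas phase, the change from B3LYP-D3(BJ)/def2-SVP to M06-2X/def2-TZVP//B3LYP-D3(BJ)/def2-SVP moves the barrier, counted from the reactant at its lowest located minimum, by 0.4 kcal/mol, which counts as about the same. In electronic energy in the gas phase, the change from B3LYP-D3(BJ)/def2-SVP to ωB97X-D/6-311+G(d,p)//B3LYP-D3(BJ)/def2-SVP moves the barrier, counted from the reactant at its lowest located minimum, by 0.2 kcal/mol, which counts as about the same.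

That leaves where the step leads. The path ends on a reaction energy in electronic energy between the minima at the two ends of the path at ωB97M-V/def2-TZVP//B3LYP-D3(BJ)/def2-SVP in the gas phase that comes to 14.9 kcal/mol. The same path carries a reaction energy in electronic energy between the minima at the two ends of the path at B3LYP-D3(BJ)/def2-SVP in the gas phase that comes to 22.4 kcal/mol. The products give a reaction energy in electronic energy between the separate, relaxed molecules of the two sides at ωB97M-V/def2-TZVP//B3LYP-D3(BJ)/def2-SVP in the gas phase that comes to 17.1 kcal/mol. The blind forecast of 8.0 kcal/mol for the reaction energy in electronic energy between the separate, relaxed molecules of the two sides at ωB97M-V/def2-TZVP//B3LYP-D3(BJ)/def2-SVP in the gas phase lies 9.1 kcal/mol under the calculated value.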